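`c1ccc([N+:6](=[CH2:4])[O-:8])cc1.CO[C:3]#[CH:1]`

Five atoms carry every change in this step: C1, C3, O8, N6 and C4, which form a ring of five atoms at the saddle point. Three of them come from `[CH2:4]=[N+:6]([O-:8])c1ccccc1`, where C4 is a methylene carbon drawn with a double bond to N6, and N6 holds both the phenyl group and the negatively charged O8. The other two come from `[CH:1]#[C:3]OC`, where C1 is the terminal carbon of the triple bond and C3 bears the methoxy group.

Which bonds have to change to reach `CO[C:3]1=[CH:1][CH2:4][N:6](c2ccccc2)[O:8]1`? C4-C1 forms and O8-C3 forms. C4-N6 drops to a single bond. The triple bond between C1 and C3 is drawn as a double bond in the product. The formal charges on N6 and O8 are gone once the two molecules are joined, and the methoxy group ends up on the ring carbon next to O8.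

How are the energies of this step counted? The saddle point and the minima on both sides were optimised once, and every other level is a single point on those structures; the level is B3LYP-D3(BJ)/def2-SVP in the gas phase and the energies are given in electronic energy, unless something else is named; a barrier is counted from the separated molecules.

How high is the saddle point at the level of the optimisation? The calculation finds a 2.8 kcal/mol barrier in electronic energy above the separated molecules at B3LYP-D3(BJ)/def2-SVP in the gas phase.

What does the same step cost at the four other levels? Taking them one name after another, the single points give an 8.3 kcal/mol barrier in electronic energy above the separated molecules at B3LYP/6-31G(d)//B3LYP-D3(BJ)/def2-SVP in the gas phase. Next in the row stands an 8.8 kcal/mol barrier in electronic energy above the separated molecules at B3LYP/def2-SVP//B3LYP-D3(BJ)/def2-SVP in the gas phase. With the other hybrid the result is a 1.9 kcal/mol barrier in electronic energy above the separated molecules at PBE0-D3(BJ)/def2-SVP//B3LYP-D3(BJ)/def2-SVP in the gas phase, and its companion yields a 5.6 kcal/mol barrier in electronic energy above the separated molecules at PBE0-D3(BJ)/def2-TZVP//B3LYP-D3(BJ)/def2-SVP in the gas phase.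

How does the energy of the whole reaction come out? At the level of the optimisation there is a reaction energy in electronic energy between the separate, relaxed molecules of the two sides at B3LYP-D3(BJ)/def2-SVP in the gas phase that comes to -64.3 kcal/mol. The single points supply a reaction energy in electronic energy between the separate, relaxed molecules of the two sides at B3LYP/6-31G(d)//B3LYP-D3(BJ)/def2-SVP in the gas phase that comes to -59.7 kcal/mol, and then a reaction energy in electronic energy between the separate, relaxed molecules of the two sides at B3LYP/def2-SVP//B3LYP-D3(BJ)/def2-SVP in the gas phase that comes to -59.3 kcal/mol. The last two entries are a reaction energy in electronic energy between the separate, relaxed molecules of the two sides at PBE0-D3(BJ)/def2-SVP//B3LYP-D3(BJ)/def2-SVP in the gas phase that comes to -72.5 kcal/mol, and a reaction energy in electronic energy between the separate, relaxed molecules of the two sides at PBE0-D3(BJ)/def2-TZVP//B3LYP-D3(BJ)/def2-SVP in the gas phase that comes to -66.4 kcal/mol.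

How far does each barrier stand from that of the optimisation level? In the same order of levels: set against B3LYP-D3(BJ)/def2-SVP, B3LYP/6-31G(d)//B3LYP-D3(BJ)/def2-SVP raises the barrier, counted from the separated molecules, by 5.5 kcal/mol, both in electronic energy in the gas phase. Set against B3LYP-D3(BJ)/def2-SVP, B3LYP/def2-SVP//B3LYP-D3(BJ)/def2-SVP raises the barrier, counted from the separated molecules, by 6.0 kcal/mol, both in electronic energy in the gas phase. Set against B3LYP-D3(BJ)/def2-SVP, PBE0-D3(BJ)/def2-SVP//B3LYP-D3(BJ)/def2-SVP moves the barrier, counted from the separated molecules, by 0.8 kcal/mol, which counts as about the same, both in electronic energy in the gas phase. Set against B3LYP-D3(BJ)/def2-SVP, PBE0-D3(BJ)/def2-TZVP//B3LYP-D3(BJ)/def2-SVP raises the barrier, counted from the separated molecules, by 2.9 kcal/mol, both in electronic energy in the gas phase.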